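Both paths start from the same two molecules, the nitrone `C/[N+:4]([O-:3])=[CH:6]/c1cccc(C#N)c1` and the alkyne `FC[C:8]#[CH:5]`. In the nitrone, N4 carries a methyl group and a formal positive charge, O3 carries the formal negative charge, and C6 is double-bonded to N4 and bears a phenyl ring with a cyano group in the meta position. In the alkyne, C8 and C5 are joined by a triple bond; C5 carries hydrogen and C8 carries the fluoromethyl group. On either path O3 and C6 are the two ends of the nitrone that take up new bonds, and the two alkyne carbons are their partners. Two bonds form, C6-N4 drops to a single bond, and the triple bond ends as a double bond. At each transition state the reacting atoms form a ring of five atoms.

What separates the paths, then? The choice of which alkyne carbon goes to which end of the nitrone. One way is drawn as `C/[N+:4]([O-:3])=[CH:6]/c1cccc(C#N)c1.FC[C:8]#[CH:5]>>C[N:4]1[O:3][C:8](CF)=[CH:5][C@H:6]1c1cccc(C#N)c1`: C6-C5 forms and O3-C8 forms, and the carbon with the fluoromethyl group ends up bonded to oxygen. This is the substituted carbon at oxygen path. The other way is drawn as `C/[N+:4]([O-:3])=[CH:6]/c1cccc(C#N)c1.FC[C:8]#[CH:5]>>C[N:4]1[O:3][CH:5]=[C:8](CF)[C@@H:6]1c1cccc(C#N)c1`: C6-C8 forms and O3-C5 forms, and the same carbon ends up bonded to C6. This is the substituted carbon at carbon path. Which of the two has the lower barrier, and in what do their transition states differ?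

The new bonds come up for inspection before any energy. By bond order is meant the Wiberg bond order in the IAO basis, by charge the IAO charge, at B3LYP-D3(BJ)/def2-SVP. How far has each new bond come at its saddle point? Take the path that joins C6 to C5 and O3 to C8. There, C6-C5 has made 36% of its change in bond order at the transition state of the substituted carbon at oxygen path, and O3-C8 has made 29% of its change in bond order.

The rival saddle point joins the opposite pairs of atoms. Here, C6-C8 has made 31% of its change in bond order at the transition state of the substituted carbon at carbon path, and O3-C5 has made 34% of its change in bond order. How do these two bonds stand to each other? At the transition state of the substituted carbon at carbon path, O3-C5 and C6-C8 are about equally far along.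

Where on its path does each saddle point lie, nearer the starting molecules or nearer the ring? In the calculation, the transition state is early in both paths.

How high is each barrier? For the heights, the level is ωB97M-V/def2-TZVP//B3LYP-D3(BJ)/def2-SVP in the gas phase, the energies are given in electronic energy and a barrier is counted from the separated molecules, unless something else is named. Setting the two saddle points side by side, going from the substituted carbon at oxygen path to the substituted carbon at carbon path lowers the barrier in electronic energy above the separated molecules at ωB97M-V/def2-TZVP//B3LYP-D3(BJ)/def2-SVP in the gas phase by 1.1 kcal/mol, from 12.6 kcal/mol to 11.5 kcal/mol. On these two heights the verdict reads as follows: the substituted carbon at carbon path is favoured over the substituted carbon at oxygen path, of the paths computed.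

What sets the two transition states apart in their charges? C6 takes part in a new bond on both paths, and its partner is a carbon each time. The charge on C6 at the transition state of the substituted carbon at oxygen path, -0.03 e, and that at the transition state of the substituted carbon at carbon path, -0.02 e, are about the same.

The remaining question concerns O3 and the two alkyne carbons. The optimised structure with the substituted carbon on oxygen has O3 with a charge of -0.43 e at the transition state of the substituted carbon at oxygen path, C5 with a charge of -0.26 e and C8 with a charge of 0.01 e. Its rival has O3 with a charge of -0.41 e at the transition state of the substituted carbon at carbon path, C8 with a charge of -0.12 e and C5 with a charge of -0.13 e.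

Now the products. Each is a five-membered ring of O3, N4, C6 and the two former alkyne carbons, with a double bond between those two carbons. The rings differ in the place of the fluoromethyl group, beside oxygen in one and beside C6 in the other. For the two rings, the reaction energy in electronic energy between the separate, relaxed molecules of the two sides at ωB97M-V/def2-TZVP//B3LYP-D3(BJ)/def2-SVP in the gas phase on the substituted carbon at oxygen path, -48.7 kcal/mol, is higher than that on the substituted carbon at carbon path, -49.9 kcal/mol.

One question on the saddle points remains: what heights belong to them at the geometry's own level? The barrier in electronic energy above the separated molecules at B3LYP-D3(BJ)/def2-SVP in the gas phase on the substituted carbon at oxygen path, 8.5 kcal/mol, is higher than that on the substituted carbon at carbon path, 6.5 kcal/mol.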